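The bonds that have to be made and broken in `C[Se@@:3](=[O:1])[C:2]1(C)CCCCC[CH2:6]1>>C[Se:3][OH:1].C[C:2]1=[CH:6]CCCCC1` are what we put on the board to begin with. H6-O1 forms. H6-C6 breaks, and C2-Se3 breaks, in the same step. Let us read the left side slowly. Se3 carries a methyl group and C2, and it is double-bonded to O1. C2 carries a methyl group of its own and has C6 as a neighbour in the ring. The ring is seven-membered as drawn, and the right side keeps a seven-membered ring. H6 starts on C6 and ends on O1, so O1 leaves with Se3 as a hydroxyl group on selenium, Se3-O1 drops to a single bond, and C6-C2 rises to a double bond. As drawn, from left to right, this step is a selenoxide syn elimination.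

We found the saddle point and the minima on both sides by optimising at B3LYP-D3(BJ)/def2-SVP. Each other level we talk about today is a single point on those structures, and nothing in them is moved. So what do we want to ask? How high does the saddle point stand at the level where it was found? When we keep the structures and change the level, how far does the barrier differ, and in which direction? And what happens to the energy between the two sides of the drawing? Unless something else is named, barriers are counted from the reactant at its lowest located minimum and given in electronic energy, in the gas phase, at B3LYP-D3(BJ)/def2-SVP.

We go through the other four levels in turn, one functional after another, one basis set after another, and we begin with the shifts. First in line: set against B3LYP-D3(BJ)/def2-SVP, M06-2X/6-31G(d)//B3LYP-D3(BJ)/def2-SVP raises the barrier, counted from the reactant at its lowest located minimum, by 8.6 kcal/mol; both barriers are in electronic energy in the gas phase. Next on the board: set against B3LYP-D3(BJ)/def2-SVP, M06-2X/def2-TZVP//B3LYP-D3(BJ)/def2-SVP raises the barrier, counted from the reactant at its lowest located minimum, by 9.5 kcal/mol; both barriers are in electronic energy in the gas phase. We turn to the other name: set against B3LYP-D3(BJ)/def2-SVP, PBE0-D3(BJ)/def2-SVP//B3LYP-D3(BJ)/def2-SVP raises the barrier, counted from the reactant at its lowest located minimum, by 2.7 kcal/mol; both barriers are in electronic energy in the gas phase. The last entry in this column: set against B3LYP-D3(BJ)/def2-SVP, PBE0-D3(BJ)/def2-TZVP//B3LYP-D3(BJ)/def2-SVP raises the barrier, counted from the reactant at its lowest located minimum, by 5.3 kcal/mol; both barriers are in electronic energy in the gas phase.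

Now we write up the barriers themselves, in the same order, with the geometry's own level at the head of the row. Keeping the structures of the saddle point and of the minima on both sides as B3LYP-D3(BJ)/def2-SVP gave them, the barrier in electronic energy above the reactant at its lowest located minimum in the gas phase is 17.4 kcal/mol at B3LYP-D3(BJ)/def2-SVP, 26.0 kcal/mol at M06-2X/6-31G(d), 26.9 kcal/mol at M06-2X/def2-TZVP, 20.1 kcal/mol at PBE0-D3(BJ)/def2-SVP and 22.7 kcal/mol at PBE0-D3(BJ)/def2-TZVP.

That leaves the two sides of the drawing. At the geometry's own level, the calculation arrives at a -0.1 kcal/mol reaction energy between the separate, relaxed molecules of the two sides, in electronic energy at B3LYP-D3(BJ)/def2-SVP in the gas phase. The first of the other levels brings a -0.3 kcal/mol reaction energy between the separate, relaxed molecules of the two sides, in electronic energy at M06-2X/6-31G(d)//B3LYP-D3(BJ)/def2-SVP in the gas phase. Its partner on the row has a -1.0 kcal/mol reaction energy between the separate, relaxed molecules of the two sides, in electronic energy at M06-2X/def2-TZVP//B3LYP-D3(BJ)/def2-SVP in the gas phase. The next entry is a 3.4 kcal/mol reaction energy between the separate, relaxed molecules of the two sides, in electronic energy at PBE0-D3(BJ)/def2-SVP//B3LYP-D3(BJ)/def2-SVP in the gas phase. The row closes with a 4.3 kcal/mol reaction energy between the separate, relaxed molecules of the two sides, in electronic energy at PBE0-D3(BJ)/def2-TZVP//B3LYP-D3(BJ)/def2-SVP in the gas phase.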